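`COC(=O)C[C:1](=[CH2:9])[CH2:8][S@@:7](C)=[O:4]>>COC(=O)C[C:1]([CH2:9][O:4][S:7]C)=[CH2:8]`

`C[S@:7]([CH2:8][C:1](c1ccco1)=[CH2:9])=[O:4]>>C[S:7][O:4][CH2:9][C:1](c1ccco1)=[CH2:8]`

Read from left to right, both reactions drawn here are of one class: each is a [2,3]-sigmatropic rearrangement of an allylic sulfoxide or selenoxide (the Mislow-Evans type).

The single change between the two structures is the group on C1: the (methoxycarbonyl)methyl member bears there a methylene carrying a methyl ester, and the 2-furyl member bears a furan ring attached through the carbon next to its ring oxygen. Each reactant is an allylic sulfoxide. C1 is the central carbon of a three-carbon allyl unit, joined to the terminal methylene C9 by a double bond and to the methylene C8 by a single bond. C8 carries the sulfur S7, which also holds a methyl group and the oxygen O4. In both reactions, C9-O4 forms and C8-S7 breaks. C1-C8 rises to a double bond, C9-C1 drops to a single bond, and S7-O4 drops to a single bond. The reacting atoms form a ring of five atoms at the transition state. The changed group sits on C1, which makes and breaks no bond as drawn and stands next to C8, the carbon of the breaking bond, and to C9, the carbon of the forming bond. Each product is an allylic sulfenate ester: the sulfur, still bearing its methyl group, is bound to O4, O4 is bound to C9, and C8 is now a terminal methylene.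

Two barriers that lie 1.0 kcal/mol or less apart count as too close to call; the energies in both media rest on the geometries optimised in the gas phase; electronic energy and the level B3LYP-D3(BJ)/def2-SVP hold for every barrier here; the zero of both barriers is the reactant at its lowest located minimum.

For the (methoxycarbonyl)methyl member the barrier in the gas phase is 15.8 kcal/mol, for the 2-furyl member it is 13.8 kcal/mol: the 2-furyl member has the lower one, by 2.0 kcal/mol.

In a conductor-like polarizable continuum model of toluene, the (methoxycarbonyl)methyl member has a barrier of 17.4 kcal/mol and the 2-furyl member one of 15.4 kcal/mol, a gap of 2.0 kcal/mol with the 2-furyl member as the lower.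

The change from the gas phase to the conductor-like model of toluene moves the (methoxycarbonyl)methyl member's barrier by +1.6 kcal/mol and the 2-furyl member's by +1.6 kcal/mol; the gap, the 2-furyl member's barrier less the (methoxycarbonyl)methyl member's, stays at -2.0 kcal/mol: no move, to the tenth.

For the 156 pairs counted in this class, which 125 reactions make up, a single barrier moves by a median of 1.5 kcal/mol, the gap of a pair by a median of 0.2 kcal/mol, signs left aside; eight of ten gaps keep within 0.6 kcal/mol; counted over the 86 pairs whose gap is called in the gas phase: the same order in the conductor-like model of toluene in 77, the other order in none, too close to call in 9; this pair is among those counted.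

Turning to a further pair of the class, carry the gap over from the gas phase to the conductor-like model of toluene unchanged and allow 0.6 kcal/mol, which covers eight cases of ten; the barriers themselves move at least twice as far: 1.5 kcal/mol in the median against 0.2 kcal/mol; how true the continuum model is lies outside these numbers.

With 0.0 kcal/mol, the move of this pair's gap lies within the 0.6 kcal/mol that eight of ten keep; the 2-furyl member has the lower barrier in the gas phase and in the conductor-like model of toluene alike: the order holds.

How often such an estimate holds was counted on some computed cases of the class; for further cases it may hold less often.

With the geometries unchanged, a better level, ωB97M-V/def2-TZVP, gives gas-phase barriers of 29.9 kcal/mol for the (methoxycarbonyl)methyl member and 25.6 kcal/mol for the 2-furyl member.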